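Take the step as drawn, `N#Cc1cccc([C@:1]2(C(F)(F)F)[CH2:9][C:3](=O)[O:6]2)c1>>N#Cc1cccc([C:1](C(F)(F)F)=[O:6])c1.O=[C:3]=[CH2:9]`, and ask what sits on or next to the reacting atoms. As drawn, from left to right, this step is a [2+2] cycloreversion of a beta-lactone to a ketene and a carbonyl compound. How is the ring built? It has four atoms, in the order C1, C9, C3, O6. What does C1 carry outside the ring? You find a trifluoromethyl group and a benzene ring, and that benzene ring has a cyano group meta to C1. The drawing also gives C1 a stereo mark. What is C9? It is a methylene carbon, with two hydrogens and no other substituent. And C3? It is the carbonyl carbon of the ring, with an oxygen outside the ring, and O6 is the ring oxygen between C3 and C1. Now, which bonds change? C9-C1 breaks and O6-C3 breaks: these are the two ring bonds opposite each other. C9-C3 rises to a double bond, and C1-O6 rises to a double bond. How many molecules does the right side show? You count two. In the first, C1 and O6 form the carbonyl group of a ketone, and C1 bears the trifluoromethyl group and the cyanophenyl group, with no stereo mark in the drawing. In the second, the ketene, C9 is the methylene end and C3 is the carbon that bears the oxygen.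

A barrier is counted from the reactant at its lowest located minimum; all barriers rest on electronic energies from B3LYP-D3(BJ)/def2-SVP; no structure was relaxed in a solvent model: each such model acts on the gas-phase geometries as they are. From a conductor-like polarizable continuum model of acetonitrile to the SMD (solvation model based on density) continuum model of acetonitrile this step's barrier goes from 54.8 kcal/mol to 55.5 kcal/mol: a change of +0.7 kcal/mol. Looking at all 167 counted steps of this class, the median shift of the barrier is +0.5 kcal/mol; eight of ten lie between +0.3 kcal/mol and +0.8 kcal/mol; this step belongs to those counted and lies within that span. For a further step that belongs to this class, add 0.5 kcal/mol to its barrier in the conductor-like model of acetonitrile to estimate the one in the SMD model of acetonitrile, the margin being 0.3 kcal/mol, the span's greatest distance from the median; that margin is on the change of model alone; the margin of this class is larger than half of its median shift (0.3 kcal/mol against 0.5 kcal/mol): in eight of ten counted steps the barrier shifts the same way, by +0.3 kcal/mol at one end and +0.8 kcal/mol at the other. This step's barrier by the rule is 54.8 kcal/mol plus 0.5 kcal/mol, which is 55.3 kcal/mol, and the calculation in the SMD model of acetonitrile has 55.5 kcal/mol; the gap, 0.2 kcal/mol, lies inside the margin; had nothing been added, 0.7 kcal/mol would lie between the two.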